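On the ring of `O=[C:1]1[CH2:4][C:8](c2ccc(F)cc2)=[CH:2][CH2:5][O:6]1`, C8 bears a para-fluorophenyl group, C1 bears the carbonyl oxygen, C2 bears one hydrogen, and C4 and C5 are methylene carbons. The ring is six-membered, with five carbons and one oxygen, O6. C4 stands between the carbonyl carbon C1 and the aryl-bearing alkene carbon C8. C5 stands between the alkene carbon C2 and O6. O6 joins C5 to C1, so C1 and O6 belong to the ester group, and C8 and C2 are the two ends of the carbon-carbon double bond of the ring. The fluorine stands para to C8 on the aryl ring. The reaction as drawn is `O=[C:1]1[CH2:4][C:8](c2ccc(F)cc2)=[CH:2][CH2:5][O:6]1>>O=[C:1]=[O:6].Fc1ccc([C:8](=[CH2:4])[CH:2]=[CH2:5])cc1`. The step drawn here, read from left to right, is a retro-hetero-Diels-Alder loss of carbon dioxide from a 3,6-dihydro-2-pyranone to a diene.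

One molecule gives two here. C4-C1 breaks and C5-O6 breaks, and these are the two bonds that open the ring and release the ester unit. No bond forms between atoms that were apart in the reactant. The remaining changes lie in bonds that are already present: C4-C8 rises to a double bond, C2-C5 rises to a double bond, and O6-C1 rises to a double bond, while C8-C2 drops to a single bond. Each of the labelled atoms C1, C4, C8, C2, C5 and O6 therefore takes part in at least one change. C1 departs with O6 and the carbonyl oxygen as carbon dioxide, `O=[C:1]=[O:6]`, in which C1 has a double bond to each oxygen. The four carbons C4, C8, C2 and C5 stay connected in that sequence and make up the chain of the diene `[CH2:5]=[CH:2][C:8](=[CH2:4])c1ccc(F)cc1`. C4 and C5 are its two methylene ends, and C8 and C2 are its two inner carbons. The para-fluorophenyl group stays on C8, and C2 keeps its hydrogen. No hydrogen moves in this step, and the bonds of the aryl ring stay as drawn.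

How far a bond has come means the share that it has made of its change in Wiberg bond order between the path's two ends; energies are electronic, at B3LYP-D3(BJ)/def2-SVP, in the gas phase, counted from the minimum at the reactant end of the path. The barrier comes to 38.4 kcal/mol, the reaction energy to +0.3 kcal/mol. The saddle point has C4-C1 at 1.74 Å (bond order 0.65) and C5-O6 at 2.22 Å (bond order 0.26). The 409 steps of its class, computed alike, have a median of 53% for how far the two breaking bonds have come at the saddle point, and eight of ten lie between 50% and 56%; here it is 52% on the mean: this step lies inside that span. These steps split at their median reaction energy, -0.4 kcal/mol: the half with the lower reaction energies has its saddle points at a median of 53%, the other half at 54%: in this class the two halves do not part clearly; this step is of the half with the higher reaction energies. Its class beside two others computed alike, in the order of their median reaction energies; each gives that median and the median of how far the bonds have come at the saddle points: a 1,3-dipolar cycloaddition of a nitrile imine to an alkene, 273 steps: -56.0 kcal/mol, 23%; a retro-Diels-Alder loss of an alkene from a bicyclooctadiene to an arene, 43 steps: -10.3 kcal/mol, 50%; this step's class, 409 steps: -0.4 kcal/mol, 53%. Of every 100 steps of this step's class 0 have the bond in C4-C1's place further along at the saddle point, 100 the one in C5-O6's place, and in 0 the two are level or no call can be made; in this step C5-O6 is the further along.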